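In `[CH2:4]=[CH:3]/[CH:6]=[CH:5]\[C@H:8](C)c1cccnc1` the carbon C8 carries four different things: a methyl group, a pyridyl ring, the hydrogen H8 and the chain that runs through C5, C6 and C3 to the methylene end C4. The chain holds two double bonds as drawn, C5-C6 and C3-C4, and the inner one is cis.

What has to change to reach `[CH3:4]/[CH:3]=[CH:6]\[CH:5]=[C:8](\C)c1cccnc1`? H8-C8 breaks and H8-C4 forms. C8-C5 rises to a double bond, and so does C6-C3. C5-C6 drops to a single bond, as does C3-C4. The carbon skeleton stays as it was, and C4 ends as a methyl group.

How high would one place the climb from the structures alone? The forecaster reasoned that a hydrogen passed along a diene in a single cyclic motion should cost a good deal of energy. It reasoned that the methyl group and the pyridyl ring on C8 should weaken the bond to H8. The ring was expected to begin conjugating with the new double bond already at the saddle point, so the forecaster thought the barrier should lie under that of the unsubstituted parent.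

And the energy of the step as a whole? The forecaster expected a gain from the ring's conjugation with the new double bond and from the added alkene substitution. It reasoned that the cis arrangement kept in the product should take back part of that gain.

A convention comes before any energy: unless something else is named, an energy here is an electronic energy at ωB97M-V/def2-TZVP on geometries from B3LYP-D3(BJ)/def2-SVP in the gas phase, and a barrier is counted from the reactant at its lowest located minimum.

On the height of the saddle point, the blind forecast of 31.0 kcal/mol for the barrier in electronic energy above the reactant at its lowest located minimum at ωB97M-V/def2-TZVP//B3LYP-D3(BJ)/def2-SVP in the gas phase came out 6.7 kcal/mol too low. The blind forecast of -6.0 kcal/mol for the reaction energy in electronic energy between the separate, relaxed molecules of the two sides at ωB97M-V/def2-TZVP//B3LYP-D3(BJ)/def2-SVP in the gas phase came out 0.9 kcal/mol too low, which counts as a hit.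

From which minimum is the climb counted? The path that leads back from the saddle point ends in a minimum of its own. Counted from that point, the calculation finds a 35.9 kcal/mol barrier in electronic energy above the minimum at the reactant end of the path at ωB97M-V/def2-TZVP//B3LYP-D3(BJ)/def2-SVP in the gas phase.

What do other levels make of the same geometries? Set side by side, keeping the structures of the saddle point and of the minima on both sides as B3LYP-D3(BJ)/def2-SVP gave them, the barrier in electronic energy above the reactant at its lowest located minimum in the gas phase is 33.3 kcal/mol at B3LYP-D3(BJ)/def2-SVP, 35.0 kcal/mol at B3LYP-D3(BJ)/def2-TZVP, 32.6 kcal/mol at PBE0-D3(BJ)/def2-TZVP, 37.1 kcal/mol at ωB97X-D/6-311+G(d,p) and 37.7 kcal/mol at ωB97M-V/def2-TZVP.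

Does a surrounding medium move the barrier? For acetonitrile, going from the gas phase to the SMD (solvation model based on density) continuum model of acetonitrile at B3LYP-D3(BJ)/def2-SVP, in electronic energy, moves the barrier, counted from the reactant at its lowest located minimum, by 1.0 kcal/mol, which counts as about the same. For toluene, going from the gas phase to the SMD (solvation model based on density) continuum model of toluene at B3LYP-D3(BJ)/def2-SVP, in electronic energy, moves the barrier, counted from the reactant at its lowest located minimum, by 0.5 kcal/mol, which counts as about the same.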